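Look first at what sits on the reacting atoms. In the ketene `O=[C:9]=[CH:7]Cl`, C9 is the central carbon: it carries an oxygen by a double bond and is doubly bonded to C7 as well. C7 is the end carbon, and it bears one chlorine and one hydrogen. The other molecule is the aldehyde `[O:1]=[CH:3]CC1CCCC1`. Its carbonyl carbon C3 bears a hydrogen and a methylene group, and that methylene is joined to a cyclopentane ring. O1 is the carbonyl oxygen and carries nothing else.

Now turn to the product, `O=[C:9]1[O:1][C@@H:3](CC2CCCC2)[C@H:7]1Cl`. What has to happen? C7-C3 forms and C9-O1 forms, in the same step. C7-C9 drops to a single bond, and C3-O1 drops to a single bond. The drawn product has a four-membered ring with three carbons and one oxygen in it. The chlorine stays on C7, and the cyclopentylmethyl group stays on C3.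

What would you forecast from that alone? The forecaster reasoned that the chlorine on C7 should make the ketene more electron-poor and so lower the barrier. The forecaster thought that the alkyl group on C3 would add little. It reasoned that the two partners would have to twist away from a forbidden-like geometry, and that this twist would cost energy. And the overall energy change? The forecaster expected the two new single bonds to outweigh the two pi bonds given up. It expected the four-membered ring to give back part of that gain, and it judged the step clearly favourable on balance.

Now to the calculation, and one convention comes first: barriers are counted from the complex of the two partners; unless something else is named they are given in electronic energy, in the gas phase, at ωB97M-V/def2-TZVP//B3LYP-D3(BJ)/def2-SVP. How high is the climb, then? The calculation finds a barrier in electronic energy above the complex of the two partners at ωB97M-V/def2-TZVP//B3LYP-D3(BJ)/def2-SVP in the gas phase that comes to 21.2 kcal/mol. The blind forecast of 27.0 kcal/mol for the barrier in electronic energy above the complex of the two partners at ωB97M-V/def2-TZVP//B3LYP-D3(BJ)/def2-SVP in the gas phase lies 5.8 kcal/mol over the calculated value. And the product end of the path? The step comes out with a -33.9 kcal/mol reaction energy in electronic energy between the minima at the two ends of the path at ωB97M-V/def2-TZVP//B3LYP-D3(BJ)/def2-SVP in the gas phase. The blind forecast of -30.0 kcal/mol for the reaction energy in electronic energy between the minima at the two ends of the path at ωB97M-V/def2-TZVP//B3LYP-D3(BJ)/def2-SVP in the gas phase lies 3.9 kcal/mol over the calculated value.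

Is that barrier one fixed number? Take the saddle point and the minima as they stand, and change only the method behind the energy. Keeping the structures of the saddle point and of the minima on both sides as B3LYP-D3(BJ)/def2-SVP gave them, the barrier in electronic energy above the complex of the two partners in the gas phase is 19.5 kcal/mol at B3LYP-D3(BJ)/def2-SVP, 18.5 kcal/mol at B3LYP/6-31G(d), 22.1 kcal/mol at M06-2X/def2-TZVP, 22.9 kcal/mol at ωB97X-D/6-311+G(d,p) and 21.2 kcal/mol at ωB97M-V/def2-TZVP. Now compare with the level that supplied the geometries. Going from B3LYP-D3(BJ)/def2-SVP to M06-2X/def2-TZVP//B3LYP-D3(BJ)/def2-SVP, in electronic energy in the gas phase, raises the barrier, counted from the complex of the two partners, by 2.6 kcal/mol. Next, going from B3LYP-D3(BJ)/def2-SVP to ωB97X-D/6-311+G(d,p)//B3LYP-D3(BJ)/def2-SVP, in electronic energy in the gas phase, raises the barrier, counted from the complex of the two partners, by 3.4 kcal/mol.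

Last, what about the surroundings? The calculation also tries two solvents, each in two continuum models. Take the first solvent: going from the gas phase to a conductor-like polarizable continuum model of acetonitrile at B3LYP-D3(BJ)/def2-SVP, in electronic energy, lowers the barrier, counted from the complex of the two partners, by 1.6 kcal/mol. With its second model, going from the gas phase to the SMD (solvation model based on density) continuum model of acetonitrile at B3LYP-D3(BJ)/def2-SVP, in electronic energy, lowers the barrier, counted from the complex of the two partners, by 2.5 kcal/mol. Now the other solvent: going from the gas phase to a conductor-like polarizable continuum model of toluene at B3LYP-D3(BJ)/def2-SVP, in electronic energy, moves the barrier, counted from the complex of the two partners, by 0.8 kcal/mol, which counts as about the same. And with its second model, going from the gas phase to the SMD (solvation model based on density) continuum model of toluene at B3LYP-D3(BJ)/def2-SVP, in electronic energy, lowers the barrier, counted from the complex of the two partners, by 1.4 kcal/mol.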